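Trust nothing that the drawing does not show. In `CC(=O)[N-:3]/[N+:4](C)=[N:5]/C`, N4 stands between N3 and N5 and carries a methyl group and the formal positive charge. N3 carries an acetyl group and the formal negative charge, while N5 carries a methyl group and is drawn double-bonded to N4. In `C/[CH:8]=[CH:1]\C`, C8 and C1 share the double bond, and each carries one methyl group and one hydrogen. Those two carbons differ in nothing but their labels. The whole step is drawn as `CC(=O)[N-:3]/[N+:4](C)=[N:5]/C.C/[CH:8]=[CH:1]\C>>CC(=O)[N:3]1[N:4](C)[N:5](C)[C@@H:8](C)[C@H:1]1C`.

The step drawn here, read from left to right, is a 1,3-dipolar cycloaddition of an azimine to an alkene.

The product holds a five-membered ring. Two bonds form: N5-C8 is a new bond, and N3-C1 is a new bond. N5-N4 drops to a single bond, and C8-C1 drops to a single bond. A drawing shows connections; heights and timing have to come from the calculation.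

Barriers are counted from the complex of the two partners; unless something else is named they are given in electronic energy, in the gas phase, at B3LYP-D3(BJ)/def2-SVP. Charges are IAO charges and bond orders are Wiberg bond orders in the IAO basis.

Take the two pairs of atoms that must meet. How far does N5 stand from C8, and N3 from C1, at a point on the climb? 26% into the stretch of the path in which the bonds change, the electronic energy at B3LYP-D3(BJ)/def2-SVP in the gas phase stands at 10.8 kcal/mol above the complex of the two partners; N5-C8 is 2.41 Å long (bond order 0.15), N3-C1 is 2.44 Å long (0.13).

Where, on this stretch, does the transition state lie? The transition state lies at 51% of the stretch of the path in which the bonds change. Its shape is endo, with methyl as the reference group on the alkene. How high is it? The calculation gives a 15.3 kcal/mol barrier in electronic energy above the complex of the two partners at B3LYP-D3(BJ)/def2-SVP in the gas phase. Beside it stands a 19.6 kcal/mol barrier in electronic energy above the complex of the two partners at ωB97M-V/def2-TZVP//B3LYP-D3(BJ)/def2-SVP in the gas phase.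

How far have the bond changes come at that point? Judged by how far the bond changes have come at the transition state, 39% on average (under 40% early, over 60% late), the transition state is early; the per cent of the stretch says where it lies on the way, which is another measure.

A sceptic asks next about the pair of new bonds. Does N5-C8 run ahead of N3-C1 at the transition state? At the transition state, N5-C8 and N3-C1 are about equally far along. And over the whole stretch, do N5-C8 and N3-C1 change together or one after the other? Along the path N5-C8 and N3-C1 change together. The path has a single stage.

Now back to N5 and C8, and to N3 and C1, on the far side of the transition state. What separates each pair there? 76% into the stretch of the path in which the bonds change, the electronic energy at B3LYP-D3(BJ)/def2-SVP in the gas phase stands at 4.8 kcal/mol above the complex of the two partners; N5-C8 is 1.81 Å long (bond order 0.76), N3-C1 is 1.87 Å long (0.69).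

Finished there? At 76% of that stretch the path is not yet at its end: the energy there lies 32.7 kcal/mol above the minimum at the product end of the path. The step as a whole comes to a -27.9 kcal/mol reaction energy in electronic energy between the minima at the two ends of the path at B3LYP-D3(BJ)/def2-SVP in the gas phase.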